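What sits at the reacting atoms of `CC(C)C[C@H:3](C)[C:1](=O)[CH:8]=[N+:7]=[N-:2]`? C1 is a carbonyl carbon: it bears its oxygen and stands between C3 and C8. C3 is a stereocentre, and besides C1 it bears a hydrogen, a methyl group and an isobutyl group. C8 bears one hydrogen and the diazo unit, which is a chain of N7 and N2. The positive formal charge stands on N7 and the negative formal charge on N2, so the molecule as a whole is neutral. It has no ring.

Which change is drawn for this molecule? The reaction reads `CC(C)C[C@H:3](C)[C:1](=O)[CH:8]=[N+:7]=[N-:2]>>CC(C)C[C@H:3](C)[CH:8]=[C:1]=O.[N:7]#[N:2]`. The step drawn here, read from left to right, is a Wolff rearrangement.

Which bonds change? Three bonds are drawn to form or break. C3-C8 forms, as a new bond between the stereocentre and the diazo carbon. C3-C1 breaks, and C8-N7 breaks. C1-C8 rises to a double bond. The carbonyl oxygen carries no label, and its bond to C1 is drawn double on both sides. C3 keeps its hydrogen, its methyl group and its isobutyl group, and none of the bonds to these groups is among those that change.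

What is new in the products? One molecule gives two: the ketene `CC(C)C[C@H:3](C)[CH:8]=[C:1]=O` and dinitrogen `[N:7]#[N:2]`. In the ketene, C1 stands between two double bonds, one to C8 and one to its oxygen, and C8 now bears C3 and its one hydrogen. Dinitrogen holds N7 and N2 in a triple bond, where the reactant has them drawn with a double bond. Neither product carries a formal charge.

Both barriers count from the reactant at its lowest located minimum, at B3LYP-D3(BJ)/def2-SVP, with geometries and harmonic frequencies of that level, as an ideal gas at 298.15 K and 1 atm; in this class one molecule passes through the saddle point. From electronic to Gibbs free energy a barrier adds three changes: zero-point energy, thermal enthalpy, and entropy times minus the temperature. The barrier goes from 42.6 kcal/mol in electronic energy to 38.6 kcal/mol in free energy: by -4.0 kcal/mol. One molecule keeps its translation and nearly all its rotation: the entropy term alone comes to -1.2 kcal/mol. Over 104 counted reactions of the class: a median of -4.9 kcal/mol, -5.6 kcal/mol to -3.6 kcal/mol for four in five; here it lies inside that range. What to try on a further reaction of the class: take off 4.9 kcal/mol, allow a margin of 1.3 kcal/mol; at least four cases in five stayed inside that. For this reaction the median correction gives 37.7 kcal/mol, the computed barrier 38.6 kcal/mol: a gap of 0.9 kcal/mol, inside the margin.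

How often such an estimate holds was counted on some computed cases of the class; for further cases it may hold less often.

With the geometries unchanged, a better level, ωB97M-V/def2-TZVP, gives this step an electronic barrier of 32.7 kcal/mol.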